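The bonds to be made and broken can be read off the reaction as drawn, `CC(=O)[N-:2]/[N+:6](C)=[N:3]/C.CO[CH:5]=[CH2:7]>>CO[C@@H:5]1[N:3](C)[N:6](C)[N:2](C(C)=O)[CH2:7]1`. Two new bonds form, N3-C5 and N2-C7, and no bond breaks outright. In the same step C5-C7 drops to a single bond, and N3-N6 drops to a single bond. As drawn, from left to right, this step is a 1,3-dipolar cycloaddition of an azimine to an alkene. In the azimine, N2 carries the acetyl group and a formal negative charge, N6 carries a methyl group and a formal positive charge, and N3 carries a methyl group. In the alkene, C5 carries the methoxy group and C7 is a methylene end. The transition state in the calculation is endo, with methoxy as the reference group, and the reacting atoms form a ring of five atoms.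

How high is the barrier of this one saddle point? How does its value move with the kind of energy, and how does it move with the level of theory? To begin with, here the level is ωB97M-V/def2-TZVP//B3LYP-D3(BJ)/def2-SVP in the gas phase, energies are told in electronic energy and a barrier is measured from the separated molecules, save where something else is named. On that footing the calculation gives a 16.7 kcal/mol barrier at ωB97M-V/def2-TZVP//B3LYP-D3(BJ)/def2-SVP in the gas phase, in electronic energy, above the separated molecules.

The kinds of energy come next, one after another. Zero-point energy is the energy of vibration that a molecule keeps even at absolute zero. With this term included, the step has a 17.9 kcal/mol barrier at ωB97M-V/def2-TZVP//B3LYP-D3(BJ)/def2-SVP in the gas phase, in electronic energy with zero-point energy, above the separated molecules. Alongside it, going from electronic energy to electronic energy with zero-point energy at B3LYP-D3(BJ)/def2-SVP in the gas phase raises the barrier, counted from the separated molecules, by 1.2 kcal/mol. The enthalpy is the next kind, and here the calculation arrives at a 17.2 kcal/mol barrier at ωB97M-V/def2-TZVP//B3LYP-D3(BJ)/def2-SVP in the gas phase, in enthalpy, above the separated molecules. Likewise, going from electronic energy to enthalpy at B3LYP-D3(BJ)/def2-SVP in the gas phase moves the barrier, counted from the separated molecules, by 0.5 kcal/mol: the two values count as about the same. Free energy is the next kind, and the saddle point then stands at a 31.4 kcal/mol barrier at ωB97M-V/def2-TZVP//B3LYP-D3(BJ)/def2-SVP in the gas phase, in free energy (harmonic, 1 atm), above the separated molecules. Beside this figure, going from electronic energy to free energy (harmonic, 1 atm) at B3LYP-D3(BJ)/def2-SVP in the gas phase raises the barrier, counted from the separated molecules, by 14.7 kcal/mol. A different treatment of the low modes leads to a 31.5 kcal/mol barrier at ωB97M-V/def2-TZVP//B3LYP-D3(BJ)/def2-SVP in the gas phase, in free energy (low modes after Grimme, 1 atm), above the separated molecules. The standard state remains to be changed, and the harmonic treatment then yields a 29.5 kcal/mol barrier at ωB97M-V/def2-TZVP//B3LYP-D3(BJ)/def2-SVP in the gas phase, in free energy (harmonic, 1 M), above the separated molecules. With the low modes treated as before, the same change of standard state yields a 29.6 kcal/mol barrier at ωB97M-V/def2-TZVP//B3LYP-D3(BJ)/def2-SVP in the gas phase, in free energy (low modes after Grimme, 1 M), above the separated molecules.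

What happens when the geometries stay and the level of theory changes? One set of structures, the saddle point and the minima on both sides as optimised at B3LYP-D3(BJ)/def2-SVP, gives a barrier in electronic energy above the separated molecules in the gas phase of 9.1 kcal/mol at B3LYP-D3(BJ)/def2-SVP, 17.9 kcal/mol at B3LYP/6-31G(d), 17.0 kcal/mol at M06-2X/def2-TZVP, 12.1 kcal/mol at ωB97X-D/def2-SVP and 16.7 kcal/mol at ωB97M-V/def2-TZVP. Each of these levels can be held against the level that made the geometries. In the first comparison, set against B3LYP-D3(BJ)/def2-SVP, B3LYP/6-31G(d)//B3LYP-D3(BJ)/def2-SVP raises the barrier, counted from the separated molecules, by 8.8 kcal/mol; both barriers are in electronic energy in the gas phase. In the second, set against B3LYP-D3(BJ)/def2-SVP, M06-2X/def2-TZVP//B3LYP-D3(BJ)/def2-SVP raises the barrier, counted from the separated molecules, by 7.9 kcal/mol; both barriers are in electronic energy in the gas phase. In the third, set against B3LYP-D3(BJ)/def2-SVP, ωB97X-D/def2-SVP//B3LYP-D3(BJ)/def2-SVP raises the barrier, counted from the separated molecules, by 3.0 kcal/mol; both barriers are in electronic energy in the gas phase.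

Where does the step lead? The end of the path is `CO[C@H:5]1[CH2:7][N:2](C(C)=O)[N:6](C)[N:3]1C`, with C5, N3, N6, N2 and C7 in one ring. The step has a -36.7 kcal/mol reaction energy at B3LYP-D3(BJ)/def2-SVP in the gas phase, in electronic energy, between the minima at the two ends of the path. The path shows a -40.4 kcal/mol reaction energy at ωB97M-V/def2-TZVP//B3LYP-D3(BJ)/def2-SVP in the gas phase, in electronic energy, between the minima at the two ends of the path.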